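Which bonds have to be made and broken in `COC(=O)[c:9]1[n:6][n:5][n:3](-c2cc(F)cc(F)c2)[n:7]1>>COC(=O)[C:9]#[N+:7][N-:3]c1cc(F)cc(F)c1.[N:6]#[N:5]`, and what does each reacting atom carry?

Two bonds have to break, C9-N6 and N3-N5. The step drawn here, read from left to right, is a loss of dinitrogen from a 2-substituted tetrazole to a nitrile imine.

The reactant holds a five-membered ring of one carbon, C9, and four nitrogens, joined in the order C9, N6, N5, N3, N7 and back to C9. C9 carries a methyl ester group, bonded through its carbonyl carbon. N3 carries a difluorophenyl group, whose two fluorines stand meta to the ring carbon bonded to N3. N5, N6 and N7 carry no substituent, and the reactant is drawn with no formal charges. The bond C9-N6 ties N6 to the carbon, and N3-N5 ties N5 to the substituted nitrogen. Once both are broken, N5 and N6 stand as a molecule of their own, dinitrogen, and N5-N6 is drawn as a triple bond. What the step makes comes from bonds already present in the ring, and C9-N7 is likewise drawn as a triple bond in the other product. That product is an open chain: the ester group on C9, then N7 with a formal positive charge, then N3 with a formal negative charge and the difluorophenyl group.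

One level serves throughout, B3LYP-D3(BJ)/def2-SVP, and the energies are electronic; nothing was optimised in a solvent model: the gas-phase geometries are kept, and the energy in such a model is computed on them as they are; as its zero a barrier has the reactant at its lowest located minimum. From the gas phase to a conductor-like polarizable continuum model of acetonitrile this step's barrier goes from 34.3 kcal/mol to 37.2 kcal/mol: a change of +2.9 kcal/mol. Looking at all 274 counted steps of this class, eight of ten shifts lie from +1.0 kcal/mol to +3.6 kcal/mol, around a median of +3.0 kcal/mol; this step, itself counted, lies within that span. When a further step of the class is taken up, add 3.0 kcal/mol to its barrier in the gas phase to estimate the one in the conductor-like model of acetonitrile, the margin being 2.0 kcal/mol, the farthest that the span runs from its median; the margin speaks of the shift alone and leaves open whether the continuum model is right; more than half of the median shift is margin here (2.0 kcal/mol of 3.0 kcal/mol): the direction carries to a further step, the size much less so. For the step at hand, 34.3 kcal/mol plus 3.0 kcal/mol gives 37.3 kcal/mol; computed in the conductor-like model of acetonitrile, the barrier is 37.2 kcal/mol; the two lie 0.1 kcal/mol apart, inside the margin; the barrier in the gas phase, left as it is, lies 2.9 kcal/mol from the value computed in the conductor-like model of acetonitrile.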